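`COC(=O)[C@@:6]12[C@H](C)[C@@H]([N+](=O)[O-])[C@@H:8]([CH:1]=[CH:5]1)[O:9][C:7]2=O>>COC(=O)[C:6]1=[CH:5][CH:1]=[CH:8][C@H]([N+](=O)[O-])[C@H]1C.O=[C:7]=[O:9]`

`COC(=O)[C@:6]12[C@@H](C)[C@H](SC)[C@H:8]([CH:1]=[CH:5]1)[O:9][C:7]2=O>>COC(=O)[C:6]1=[CH:5][CH:1]=[CH:8][C@@H](SC)[C@@H]1C.O=[C:7]=[O:9]`

As drawn, from left to right, either reaction is a retro-Diels-Alder loss of carbon dioxide from the bicyclic adduct of a 2-pyrone and an alkene.

The nitro member and the methylthio member share one bicyclic skeleton and one set of bond changes. Each reactant has two bridgehead carbons, C6 and C8, joined by three bridges of two atoms each. One bridge is the ring double bond C5-C1, with C5 attached to C6 and C1 attached to C8. Another is the lactone unit: the carbonyl carbon C7 is attached to C6, and the ring oxygen O9 links C7 to C8. A third bridge consists of two saturated carbons without labels, each bearing one hydrogen and one substituent. C6 also carries a methyl ester group, and the saturated carbon attached to C6 carries a methyl group.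

Two bonds break, C6-C7 and C8-O9. No bond forms between atoms that were separate. C6-C5 rises to a double bond, and C1-C8 rises to a double bond. C5-C1 drops to a single bond, and O9-C7 rises to a double bond.

The one group changed stands on the saturated carbon attached to C8: a nitro group, bound through nitrogen, in the nitro member, and a methylthio group, bound through sulfur, in the methylthio member. That carbon is itself no reacting atom, and the group therefore sits next to C8, an atom that gives up its bond to O9. The products are carbon dioxide, which holds C7 and O9, and a six-membered ring with two conjugated double bonds that retains the ester, the methyl group and the changed group.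

Both levels use one set of geometries, optimised at B3LYP-D3(BJ)/def2-SVP; a gap is called only where it is larger than 1.0 kcal/mol; every barrier below is an electronic energy in the gas phase; either member's barrier starts from the reactant at its lowest located minimum.

At B3LYP/def2-SVP the calculation gives 30.0 kcal/mol for the nitro member and 27.7 kcal/mol for the methylthio member; the methylthio member's is the lower by 2.3 kcal/mol.

At B3LYP-D3(BJ)/def2-SVP one finds a barrier of 29.6 kcal/mol for the nitro member and of 26.2 kcal/mol for the methylthio member; between the two lies a gap of 3.4 kcal/mol, the methylthio member being the lower.

From B3LYP/def2-SVP to B3LYP-D3(BJ)/def2-SVP the nitro member's barrier moves by -0.4 kcal/mol and the methylthio member's by -1.5 kcal/mol: the gap (the methylthio member's barrier less the nitro member's) goes from -2.3 kcal/mol to -3.4 kcal/mol and so moves by 1.1 kcal/mol.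

Over 115 counted pairs, made of 117 reactions of this class, the same change of level moves a barrier by 0.3 kcal/mol in the median and a pair's gap by 0.2 kcal/mol, sizes without sign; eight of ten gaps move by 0.3 kcal/mol or less; of the 28 pairs whose gap is called at B3LYP/def2-SVP, the order at B3LYP-D3(BJ)/def2-SVP is the same in 23, the reverse in none and too close to call in 5; this pair is among those counted.

For a further pair of this class, the estimate of the gap at B3LYP-D3(BJ)/def2-SVP is the gap at B3LYP/def2-SVP, to within 0.3 kcal/mol in eight cases of ten; a barrier by itself moves by 0.3 kcal/mol in the median, more than a gap (0.2 kcal/mol) but less than twice as far; what is counted is what the change of level does to a pair's gap, not the error of either level.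

For this pair the gap's move is 1.1 kcal/mol: beyond the 0.3 kcal/mol that covers eight cases of ten; the methylthio member has the lower barrier at B3LYP/def2-SVP and at B3LYP-D3(BJ)/def2-SVP alike: the order holds.

How often such an estimate holds was counted on some computed cases of the class; for further cases it may hold less often.

Outside that comparison, on the same geometries, the more reliable ωB97M-V/def2-TZVP gives barriers of 37.2 kcal/mol for the nitro member and 33.9 kcal/mol for the methylthio member.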